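`C[Se@@:4](=[O:9])[CH2:6]/[CH:5]=[CH:2]/C1CCCC1`

Selenium, Se4, carries a methyl group and the oxygen O9, and its third bond runs to the methylene carbon C6. C6 is attached to C5, and C5 is joined by a double bond, drawn trans, to C2, which bears a hydrogen and a cyclopentyl ring of five carbons. Se4 is drawn with a defined configuration, and it is the one atom of this molecule that is. The reaction as drawn is `C[Se@@:4](=[O:9])[CH2:6]/[CH:5]=[CH:2]/C1CCCC1>>C[Se:4][O:9][C@@H:2](C1CCCC1)[CH:5]=[CH2:6]`.

As drawn, from left to right, this step is a [2,3]-sigmatropic rearrangement of an allylic sulfoxide or selenoxide (the Mislow-Evans type).

Which atoms take part? Five of them: Se4, O9, C2, C5 and C6. The methyl group on Se4 and the cyclopentyl ring on C2 stay attached, and neither of their bonds stands among those that change.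

Which bonds are made and lost? One bond breaks and one forms. C6-Se4 breaks, and this detaches the methylene carbon from selenium. C2-O9 forms, at the other end of the three-carbon chain.

What happens to the bonds in between? C5-C6 rises to a double bond. C2-C5 drops to a single bond. Se4-O9 also drops to a single bond.

What joins the five reacting atoms at the transition state? They form a ring of five atoms.

What is new in the product? O9 now links Se4 to C2, and C5 and C6 make up a vinyl group with C6 as its methylene end. C2 bears O9, its hydrogen, the cyclopentyl ring and C5, and is drawn with a defined configuration. Se4 bears the methyl group and O9, and its drawn configuration is gone.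

Geometries from B3LYP-D3(BJ)/def2-SVP; on them electronic energies in the gas phase, barriers from the reactant at its lowest located minimum.

This step's barrier is 7.9 kcal/mol at B3LYP-D3(BJ)/def2-SVP and 15.1 kcal/mol at ωB97M-V/def2-TZVP: it moves by +7.2 kcal/mol.

For that change the class's median is +12.1 kcal/mol over 63 steps computed alike; eight of ten lie between +7.2 kcal/mol and +13.2 kcal/mol; this step lies at the lower edge of that span.

In eight of ten or more of these steps the class's median, added to the barrier at B3LYP-D3(BJ)/def2-SVP, gave the barrier at ωB97M-V/def2-TZVP to within 4.9 kcal/mol: on a next step of the class computed alike allow for that much.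

For this step too the sum came within the allowance: 20.0 kcal/mol, 4.9 kcal/mol from its barrier at ωB97M-V/def2-TZVP; without the median added the miss is 7.2 kcal/mol; this step is itself among the 63 steps counted.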